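`CC(C)(C)[C:6]1=[CH:3][CH2:7][S:2](=O)(=O)[CH2:5]1`

Right, the bonds. C7-S2 has to break. C5-S2 has to break. C7-C3 rises to a double bond, C6-C5 rises to a double bond, and C3-C6 drops to a single bond. That is the whole list, five bonds in all. I write the reaction out to keep the labels in view: `CC(C)(C)[C:6]1=[CH:3][CH2:7][S:2](=O)(=O)[CH2:5]1>>CC(C)(C)[C:6]([CH:3]=[CH2:7])=[CH2:5].O=[S:2]=O`.

The reactant, `CC(C)(C)[C:6]1=[CH:3][CH2:7][S:2](=O)(=O)[CH2:5]1`, is a five-membered ring. I walk round it. S2 carries two oxygens and sits between two methylene carbons, C7 and C5. C5 is bonded to C6, and C6 bears the tert-butyl group. C6 is doubly bonded to C3. C3 carries one hydrogen and is bonded to C7. That closes the ring.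

Now the other side of the arrow. Both bonds that break end at S2, so the sulfur leaves with its two oxygens as `O=S=O`. The four ring carbons stay joined as an open chain, in the order C5, C6, C3, C7. That chain, with the tert-butyl group still on C6, is `[CH2:7]=[CH:3][C:6](=[CH2:5])C(C)(C)C`. The reactant has one carbon-carbon double bond, between C6 and C3. The product has two, between C5 and C6 and between C3 and C7. No new sigma bond appears anywhere. This is a ring coming apart.

I have three things to settle. Where on the path does the transition state lie? Do the two sulfur bonds change together or one after the other? And how high is the climb? I take them one at a time, going from the reactant end to the product end.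

I fix my terms at this point. What follows is electronic energy at B3LYP-D3(BJ)/def2-SVP in the gas phase wherever nothing else is named, with each barrier counted from the minimum at the reactant end of the path. By bond order is meant the Wiberg bond order in the IAO basis, by charge the IAO charge.

The position of the saddle point comes next. The transition state lies at 50% of the stretch of the path in which the bonds change. Judged by how far the bond changes have come, the transition state is central. I look at the two sulfur bonds there, and at 50% of the stretch of the path in which the bonds change the electronic energy at B3LYP-D3(BJ)/def2-SVP in the gas phase is 20.9 kcal/mol above the minimum at the reactant end of the path, with C7-S2 at 2.42 Å (bond order 0.30), C5-S2 at 2.18 Å (0.43).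

That settles the top of the path, and I can write down the climb. The climb comes out as a barrier of 20.9 kcal/mol in electronic energy above the minimum at the reactant end of the path at B3LYP-D3(BJ)/def2-SVP in the gas phase. Right beside it stands a barrier of 35.8 kcal/mol in electronic energy above the minimum at the reactant end of the path at ωB97M-V/def2-TZVP//B3LYP-D3(BJ)/def2-SVP in the gas phase.

Now the sequence of the two breaking bonds. I take each one in turn. In the calculation, C7-S2 is half changed at 42% of the stretch of the path in which the bonds change. For the other bond, C5-S2 is half changed at 52% of that stretch. I also want the shape of the whole change. Along the path the bonds change in one stage.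

One stop remains. I turn to the product end of the stretch and look at what still joins S2 to the carbons there, and at 100% of the stretch of the path in which the bonds change the electronic energy at B3LYP-D3(BJ)/def2-SVP in the gas phase is 9.3 kcal/mol above the minimum at the reactant end of the path, with C7-S2 at 2.90 Å (bond order 0.04), C5-S2 at 2.71 Å (0.09).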